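`[N-:6]=[N+:5]=[O:7].C=CC[CH:1]=[CH2:8]`

Two new bonds have to be made, O7-C8 and N6-C1, and they are read off the reaction as drawn: `[N-:6]=[N+:5]=[O:7].C=CC[CH:1]=[CH2:8]>>C=CC[C@@H:1]1[N:6]=[N:5][O:7][CH2:8]1`. As drawn, from left to right, this step is a 1,3-dipolar cycloaddition of nitrous oxide to an alkene. Nitrous oxide is a chain of three atoms, N6, N5 and O7, with the formal negative charge on the terminal N6 and the formal positive charge on the central N5. The other reactant is a five-carbon diene, two vinyl groups joined through one methylene group, and the reacting labels stand on one of these vinyl groups, C1 and C8. The product has one ring of five atoms, running C1, N6, N5, O7, C8, and carries no formal charge. O7-N5 drops to a single bond, and C8-C1 drops to a single bond. C8 is a methylene end with two hydrogens. C1 bears one hydrogen and the allyl group, and in the product it is a stereocentre, drawn with one configuration. Both levels are run on one set of geometries, from B3LYP-D3(BJ)/def2-SVP; reaction energies are differences between the separate, relaxed molecules of the two sides; all energies are electronic energies in the gas phase. For this step the calculation gives a reaction energy of -9.1 kcal/mol at B3LYP-D3(BJ)/def2-SVP and of -5.2 kcal/mol at B3LYP-D3(BJ)/def2-TZVP; that is a shift of +3.9 kcal/mol. Within the class, over 152 counted steps, the median shift is +4.0 kcal/mol, with eight of ten between +3.4 kcal/mol and +4.7 kcal/mol; this step, one of those counted, lies inside that span. As to a further step of the class, the estimate of the reaction energy at B3LYP-D3(BJ)/def2-TZVP is the value at B3LYP-D3(BJ)/def2-SVP plus 4.0 kcal/mol, with a margin of 0.7 kcal/mol, that span's farthest reach from its median; such a margin covers the move from one level to the other and says nothing of the error left at the second. Worked on this step, -9.1 kcal/mol plus 4.0 kcal/mol makes -5.1 kcal/mol, against -5.2 kcal/mol at B3LYP-D3(BJ)/def2-TZVP, a gap of 0.1 kcal/mol, inside the margin.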